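`CC/[CH:5]=[N+:1](/C)[O-:2].CN(C)C(=O)[C:9]#[CH:3]`

Five atoms, C5, N1, O2, C3 and C9, make up the ring in which the bonds change at the saddle point of this reaction: `CC/[CH:5]=[N+:1](/C)[O-:2].CN(C)C(=O)[C:9]#[CH:3]>>CC[C@@H:5]1[N:1](C)[O:2][CH:3]=[C:9]1C(=O)N(C)C`. As drawn, from left to right, this step is a 1,3-dipolar cycloaddition of a nitrone to an alkyne.

Start with what the drawing gives away. On the left, C5 carries an ethyl group and a hydrogen and is double-bonded to N1. N1 bears a methyl group and the formal positive charge, and O2, attached to N1, holds the formal negative charge. In the other molecule, C3 is the alkyne carbon with the hydrogen on it, and C9 carries the dimethylamide group. Two bonds form: C5-C9 and O2-C3. C5-N1 drops to a single bond. C9-C3, a triple bond on the left, stands as a double bond on the right, in a five-membered ring of C5, N1, O2, C3 and C9.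

Reading this as someone who makes molecules, I want answers to three questions. How high is the barrier? How much energy comes out over the whole step? And how much do those numbers depend on the level chosen?

The saddle point and the minima on both sides were optimised at B3LYP-D3(BJ)/def2-SVP, and every other level here is a single point on those structures. Here the level is B3LYP-D3(BJ)/def2-SVP in the gas phase, energies are told in electronic energy and a barrier is measured from the separated molecules, save where something else is named. The calculation gives a barrier that comes to 4.1 kcal/mol above the separated molecules, in electronic energy at B3LYP-D3(BJ)/def2-SVP in the gas phase. For the whole step, these structures carry a -53.1 kcal/mol reaction energy between the separate, relaxed molecules of the two sides, in electronic energy at B3LYP-D3(BJ)/def2-SVP in the gas phase.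

Now the other levels, one at a time, on the same structures. What does B3LYP/def2-SVP give? It returns a barrier that comes to 12.7 kcal/mol above the separated molecules, in electronic energy at B3LYP/def2-SVP//B3LYP-D3(BJ)/def2-SVP in the gas phase. The whole step comes with a -44.9 kcal/mol reaction energy between the separate, relaxed molecules of the two sides, in electronic energy at B3LYP/def2-SVP//B3LYP-D3(BJ)/def2-SVP in the gas phase. With B3LYP-D3(BJ)/def2-SVP as the reference, B3LYP/def2-SVP//B3LYP-D3(BJ)/def2-SVP gives a barrier, counted from the separated molecules, that is 8.6 kcal/mol higher, in electronic energy in the gas phase.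

Next comes a change of basis set: what does B3LYP/6-31G(d) give? Here the saddle point stands at a barrier that comes to 12.0 kcal/mol above the separated molecules, in electronic energy at B3LYP/6-31G(d)//B3LYP-D3(BJ)/def2-SVP in the gas phase. The two sides are separated by a -46.0 kcal/mol reaction energy between the separate, relaxed molecules of the two sides, in electronic energy at B3LYP/6-31G(d)//B3LYP-D3(BJ)/def2-SVP in the gas phase. With B3LYP-D3(BJ)/def2-SVP as the reference, B3LYP/6-31G(d)//B3LYP-D3(BJ)/def2-SVP gives a barrier, counted from the separated molecules, that is 7.9 kcal/mol higher, in electronic energy in the gas phase.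

Then a change of functional, with the basis set kept: where does PBE0-D3(BJ)/def2-SVP put the saddle point? This level shows a barrier that comes to 2.4 kcal/mol above the separated molecules, in electronic energy at PBE0-D3(BJ)/def2-SVP//B3LYP-D3(BJ)/def2-SVP in the gas phase. The step as a whole has a -60.4 kcal/mol reaction energy between the separate, relaxed molecules of the two sides, in electronic energy at PBE0-D3(BJ)/def2-SVP//B3LYP-D3(BJ)/def2-SVP in the gas phase. With B3LYP-D3(BJ)/def2-SVP as the reference, PBE0-D3(BJ)/def2-SVP//B3LYP-D3(BJ)/def2-SVP gives a barrier, counted from the separated molecules, that is 1.7 kcal/mol lower, in electronic energy in the gas phase.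

The final level, ωB97M-V/def2-TZVP, changes functional and basis set at once. It yields a barrier that comes to 8.3 kcal/mol above the separated molecules, in electronic energy at ωB97M-V/def2-TZVP//B3LYP-D3(BJ)/def2-SVP in the gas phase. Across the step it has a -52.1 kcal/mol reaction energy between the separate, relaxed molecules of the two sides, in electronic energy at ωB97M-V/def2-TZVP//B3LYP-D3(BJ)/def2-SVP in the gas phase. With B3LYP-D3(BJ)/def2-SVP as the reference, ωB97M-V/def2-TZVP//B3LYP-D3(BJ)/def2-SVP gives a barrier, counted from the separated molecules, that is 4.2 kcal/mol higher, in electronic energy in the gas phase.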